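In `COC(=O)[CH:1]=[N+:5]=[N-:2].C[CH:7]=[S:4]>>COC(=O)[C@H:1]1[N:5]=[N:2][C@H:7](C)[S:4]1`, the carbon C1 of methyl diazoacetate carries a hydrogen and the methyl ester group, and the carbon C7 of thioacetaldehyde carries a hydrogen and a methyl group. The step drawn here, read from left to right, is a 1,3-dipolar cycloaddition of a diazo compound to a thiocarbonyl group. In the diazo compound, C1 is double-bonded to the central nitrogen N5, which bears the positive formal charge, and the terminal nitrogen N2 bears the negative one. In thioacetaldehyde, C7 is double-bonded to S4. Two bonds form: C1-S4 forms between the diazo carbon and the sulfur, and N2-C7 forms between the terminal nitrogen and the thiocarbonyl carbon. C1-N5 drops to a single bond, and S4-C7 drops to a single bond. The product is a ring of five atoms in which S4 stands between C1 and C7, while N5 and N2 link these two carbons through a nitrogen-nitrogen double bond. The product carries no formal charges. C1 and C7 are stereocentres in the product, each drawn with a defined configuration. No structure was relaxed in a solvent model: each such model acts on the gas-phase geometries as they are; barriers are told in electronic energy, at B3LYP-D3(BJ)/def2-SVP; a barrier is counted from the separated molecules. From the gas phase to a conductor-like polarizable continuum model of toluene this step's barrier goes from 4.7 kcal/mol to 5.4 kcal/mol: a change of +0.7 kcal/mol. Looking at all 46 counted steps of this class, this change of medium moves the barrier by +0.9 kcal/mol in the median; +0.4 kcal/mol to +1.4 kcal/mol covers eight of ten steps; this step, itself counted, lies within that span. For a further step that belongs to this class, the class's rule gives that step's barrier in the conductor-like model of toluene as the one in the gas phase plus 0.9 kcal/mol, in most cases within 0.5 kcal/mol (so far does the span reach from its median); such a margin leaves the continuum model's own error aside; with 0.5 kcal/mol of margin on 0.9 kcal/mol, eight cases of ten share the sign of the shift, while its size runs from +0.4 kcal/mol to +1.4 kcal/mol. For the step at hand, 4.7 kcal/mol plus 0.9 kcal/mol gives 5.6 kcal/mol; in the conductor-like model of toluene the calculation finds 5.4 kcal/mol; the gap, 0.2 kcal/mol, lies inside the margin; the barrier in the gas phase, left as it is, lies 0.7 kcal/mol from the value computed in the conductor-like model of toluene.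

How often such an estimate holds was counted on some computed cases of the class; for further cases it may hold less often.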